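In `C[C:2](C)=[O+:7][O-:5].N#CCC(CC#N)C[OH:9]>>C[C:2](C)([O:7][OH:5])[O:9]CC(CC#N)CC#N`, does H9 reach O5 in the same stage in which C2-O9 forms, and where does the saddle point of that change lie? As drawn, from left to right, this step is an addition of the O-H bond of a single water or alcohol molecule across a carbonyl oxide, computed in the gas phase. Partner A is `C[C:2](C)=[O+:7][O-:5]`, which bears C2, O5 and O7, and partner B is `N#CCC(C[OH:9])CC#N`, which bears H9 and O9.

Start with the drawn structures. In partner A, C2 carries two methyl groups and a double bond to O7; O7 bears the formal positive charge and is joined to O5, which bears the formal negative charge. In partner B, O9 carries H9 and a methylene group, and the next carbon along bears two cyanomethyl arms, each ending in a cyano group. The reacting carbon C2 thus has its two methyl groups as neighbours, and the reacting oxygen O9 has that methylene group.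

Comparing the two sides, two bonds form, C2-O9 and O5-H9, and O9-H9 breaks. C2-O7 drops to a single bond, and the formal charges on O7 and O5 are gone in the product. This leaves open questions. How long are the reacting bonds at the saddle point? Which partner gives up charge? What does it cost to bend each partner into shape?

Geometry comes first. The optimised saddle point has lengths of 2.09 Å for C2-O9 and 1.27 Å for O5-H9 and 1.18 Å for O9-H9 at the transition state. At the two ends of the path stand O9-H9 at 0.99 Å at the reactant end of the path, O5-H9 at 0.97 Å at the product end of the path and C2-O9 at 1.43 Å.

How far has each bond travelled? For this progress, the bond orders are of Wiberg's kind, in the IAO basis and the charges are IAO charges, at B3LYP-D3(BJ)/def2-SVP. C2-O9 has covered 31% of the way to its product bond order at the transition state, O5-H9 has covered 38% of the way to its product bond order, and O9-H9 has covered 36% of the way to its product bond order. On average the three forming and breaking bonds stand at 35% of their change in bond order, and the saddle point is early.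

What of the stages along the path? Along the path the bonds change in one stage, and along the path O5-H9 and O9-H9 change together. Which bonds carry the motion across the saddle point? The calculation finds a single imaginary frequency of 972i cm-1. O5-H9 makes up 53% of the stretching of the three forming and breaking bonds in the imaginary mode, O9-H9 makes up 46% of the stretching of the three forming and breaking bonds in the imaginary mode, and C2-O9 makes up 1% of the stretching of the three forming and breaking bonds in the imaginary mode.

Which partner gives up charge? Partner A has given up 0.07 e of charge at the transition state, and partner B has taken up 0.07 e of charge at the transition state. On the orbital side, the gap from the HOMO of partner A to the LUMO of partner B at B3LYP-D3(BJ)/def2-SVP, 6.1 eV, is smaller than the gap from the HOMO of partner B to the LUMO of partner A at B3LYP-D3(BJ)/def2-SVP, 6.7 eV.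

Energies come next, and energies are given in electronic energy at ωB97M-V/def2-TZVP//B3LYP-D3(BJ)/def2-SVP in the gas phase and a barrier is counted from the separated molecules, unless something else is named. Bending each partner into its saddle-point shape has a price, and the electronic distortion energy of partner A at B3LYP-D3(BJ)/def2-SVP in the gas phase, 17.8 kcal/mol, is smaller than that of partner B, 19.6 kcal/mol. Between the distorted partners stands an electronic interaction energy of -45.0 kcal/mol between the two distorted partners at the transition state at B3LYP-D3(BJ)/def2-SVP in the gas phase.

Where does the saddle point lie on the energy scale? The climb to the saddle point comes out as a barrier of 13.6 kcal/mol at ωB97M-V/def2-TZVP//B3LYP-D3(BJ)/def2-SVP in the gas phase, in electronic energy, above the complex of the two partners. The second computed value is a barrier of -3.3 kcal/mol at ωB97M-V/def2-TZVP//B3LYP-D3(BJ)/def2-SVP in the gas phase, in electronic energy, above the separated molecules. The minus sign means that the saddle point lies below the separated molecules, which first bind to a complex 16.9 kcal/mol below them. The step ends with a -45.1 kcal/mol reaction energy at ωB97M-V/def2-TZVP//B3LYP-D3(BJ)/def2-SVP in the gas phase, in electronic energy, between the separate, relaxed molecules of the two sides.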